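In `C[C:8]#[N+:2][CH2-:1].C[C:7]#[C:3]c1ccc(Br)cc1>>C[C:8]1=[N:2][CH2:1][C:3](c2ccc(Br)cc2)=[C:7]1C`, the alkyne carbon C3 carries a 4-bromophenyl ring and its neighbour C7 carries a methyl group. On the other molecule, `[CH2-:1][N+:2]#[C:8]C`, C8 bears a methyl group, N2 stands next to it, and C1 is a methylene end. The second member differs in the ring on C3: its alkyne is `C[C:7]#[C:3]c1c(F)c(F)c(F)c(F)c1F`, with a pentafluorophenyl ring in that place. Two bonds form, C8-C7 and C1-C3. The varied group sits directly on C3, an atom that gains a bond. The product `CC1=NCC(c2ccc(Br)cc2)=C1C` has a five-membered ring.

The forecaster reasoned that the filled orbital of the methylene-bearing molecule would interact with the empty orbital of the alkyne. From the structures one would expect the five fluorines to draw electrons inductively and to leave the alkyne more electrophilic than the 4-bromophenyl alkyne. Its empty orbital should then lie closer to that filled orbital. The two ortho fluorines might twist the ring and might add contact with the incoming C1 fragment. The forecaster argued that negative charge arriving mainly on C7 would feel the ring by induction alone. The forecaster concluded that the pentafluorophenyl member would have the lower barrier by a clear margin of moderate size.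

The level is ωB97M-V/def2-TZVP//B3LYP-D3(BJ)/def2-SVP in the gas phase and the energies are given in electronic energy, unless something else is named; a barrier is counted from the complex of the two partners. The blind forecast that the pentafluorophenyl member would have the lower barrier holds: the barrier in electronic energy above the complex of the two partners at ωB97M-V/def2-TZVP//B3LYP-D3(BJ)/def2-SVP in the gas phase for the pentafluorophenyl member, 11.0 kcal/mol, is lower than that for the 4-bromophenyl member, 13.9 kcal/mol. As for the margin, the blind forecast of 2.5 kcal/mol for the gap by which the pentafluorophenyl member would lie below the other, both barriers taken in electronic energy above the complex of the two partners at ωB97M-V/def2-TZVP//B3LYP-D3(BJ)/def2-SVP in the gas phase, came out 0.4 kcal/mol too small, which counts as a hit. In the calculation, the barrier in electronic energy above the complex of the two partners at ωB97M-V/def2-TZVP//B3LYP-D3(BJ)/def2-SVP in the gas phase of the 4-bromophenyl member lies 2.9 kcal/mol above that of the pentafluorophenyl member.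

The transition states come next. By bond order is meant the Wiberg bond order in the IAO basis, at B3LYP-D3(BJ)/def2-SVP. The bond that reaches the varied carbon is C1-C3, and in the optimised structures C1-C3 at the transition state of the pentafluorophenyl member, 2.64 Å, is longer than that bond at the transition state of the 4-bromophenyl member, 2.60 Å. Each member can then be read on its own two forming bonds: C1-C3 at the transition state of the pentafluorophenyl member, 2.64 Å, is longer than C8-C7, 2.34 Å, and C1-C3 at the transition state of the 4-bromophenyl member, 2.60 Å, is longer than C8-C7, 2.34 Å. The two members are about the same in the C8-C7 distance, the share of its change in bond order that C8-C7 has made and the share of its change in bond order that C1-C3 has made, all at the transition state. For the position on the path, the transition state is early in both members. For the ring-closed products, the reaction energy in electronic energy between the minima at the two ends of the path at ωB97M-V/def2-TZVP//B3LYP-D3(BJ)/def2-SVP in the gas phase for the 4-bromophenyl member, -90.4 kcal/mol, is higher than that for the pentafluorophenyl member, -92.6 kcal/mol.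

The method used for the geometries supplies a 12.1 kcal/mol barrier in electronic energy above the complex of the two partners at B3LYP-D3(BJ)/def2-SVP in the gas phase for the 4-bromophenyl member. Beside it stands a 9.7 kcal/mol barrier in electronic energy above the complex of the two partners at B3LYP-D3(BJ)/def2-SVP in the gas phase for the pentafluorophenyl member.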